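`N#Cc1cccc([N:3]=[N+:4]=[N-:5])c1.C[C:6]#[C:2]c1ccoc1`

Two bonds have to be made, N3-C2 and N5-C6, in `N#Cc1cccc([N:3]=[N+:4]=[N-:5])c1.C[C:6]#[C:2]c1ccoc1>>C[c:6]1[n:5][n:4][n:3](-c2cccc(C#N)c2)[c:2]1-c1ccoc1`. I see none that has to break completely. N3 carries the aryl ring with the cyano group. C2 carries the furan ring, and C6 carries the methyl group. The product holds a five-membered ring with three nitrogens side by side.

The step drawn here, read from left to right, is a 1,3-dipolar cycloaddition of an azide to an alkyne.

The saddle point and the minima on both sides were optimised at B3LYP-D3(BJ)/def2-SVP. Every other level I meet is a single point on those geometries. That leaves me with three questions. How high is the barrier at the geometry's own level? What does each other level give for the same saddle point? How far does each of those numbers stand from the first one?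

I fix my convention now: unless something else is named, an energy here is an electronic energy at B3LYP-D3(BJ)/def2-SVP in the gas phase and a barrier is counted from the separated molecules. The calculation gives a 12.6 kcal/mol barrier at B3LYP-D3(BJ)/def2-SVP in the gas phase, in electronic energy, above the separated molecules.

Now the other levels, one name at a time, one basis set after another. Opening my list is a 17.8 kcal/mol barrier at M06-2X/6-31G(d)//B3LYP-D3(BJ)/def2-SVP in the gas phase, in electronic energy, above the separated molecules. Its partner on the other basis set brings an 18.9 kcal/mol barrier at M06-2X/6-311+G(d,p)//B3LYP-D3(BJ)/def2-SVP in the gas phase, in electronic energy, above the separated molecules. I change the name and meet a 17.5 kcal/mol barrier at ωB97X-D/def2-SVP//B3LYP-D3(BJ)/def2-SVP in the gas phase, in electronic energy, above the separated molecules. On its second basis set I find a 21.1 kcal/mol barrier at ωB97X-D/def2-TZVP//B3LYP-D3(BJ)/def2-SVP in the gas phase, in electronic energy, above the separated molecules. The last name brings an 18.9 kcal/mol barrier at ωB97M-V/def2-TZVP//B3LYP-D3(BJ)/def2-SVP in the gas phase, in electronic energy, above the separated molecules.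

Now the reaction energies, in the same order. I begin with a reaction energy of -68.3 kcal/mol at B3LYP-D3(BJ)/def2-SVP in the gas phase, in electronic energy, between the separate, relaxed molecules of the two sides. Then comes a reaction energy of -73.6 kcal/mol at M06-2X/6-31G(d)//B3LYP-D3(BJ)/def2-SVP in the gas phase, in electronic energy, between the separate, relaxed molecules of the two sides. Its partner has a reaction energy of -68.8 kcal/mol at M06-2X/6-311+G(d,p)//B3LYP-D3(BJ)/def2-SVP in the gas phase, in electronic energy, between the separate, relaxed molecules of the two sides. The next name has a reaction energy of -75.5 kcal/mol at ωB97X-D/def2-SVP//B3LYP-D3(BJ)/def2-SVP in the gas phase, in electronic energy, between the separate, relaxed molecules of the two sides. Its second basis set has a reaction energy of -68.4 kcal/mol at ωB97X-D/def2-TZVP//B3LYP-D3(BJ)/def2-SVP in the gas phase, in electronic energy, between the separate, relaxed molecules of the two sides. I close this list with a reaction energy of -70.0 kcal/mol at ωB97M-V/def2-TZVP//B3LYP-D3(BJ)/def2-SVP in the gas phase, in electronic energy, between the separate, relaxed molecules of the two sides.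

That leaves the third question, and I keep my order for the barriers. For the first name, in electronic energy in the gas phase, the change from B3LYP-D3(BJ)/def2-SVP to M06-2X/6-31G(d)//B3LYP-D3(BJ)/def2-SVP raises the barrier, counted from the separated molecules, by 5.2 kcal/mol. On its second basis set, in electronic energy in the gas phase, the change from B3LYP-D3(BJ)/def2-SVP to M06-2X/6-311+G(d,p)//B3LYP-D3(BJ)/def2-SVP raises the barrier, counted from the separated molecules, by 6.3 kcal/mol. With the next name, in electronic energy in the gas phase, the change from B3LYP-D3(BJ)/def2-SVP to ωB97X-D/def2-SVP//B3LYP-D3(BJ)/def2-SVP raises the barrier, counted from the separated molecules, by 4.9 kcal/mol. On that name's second basis set, in electronic energy in the gas phase, the change from B3LYP-D3(BJ)/def2-SVP to ωB97X-D/def2-TZVP//B3LYP-D3(BJ)/def2-SVP raises the barrier, counted from the separated molecules, by 8.5 kcal/mol. For the last name, in electronic energy in the gas phase, the change from B3LYP-D3(BJ)/def2-SVP to ωB97M-V/def2-TZVP//B3LYP-D3(BJ)/def2-SVP raises the barrier, counted from the separated molecules, by 6.3 kcal/mol.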